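The question: how high is the barrier of this step at each of three levels of theory, on one set of optimised structures?

The step as drawn is `CC[C:9]#[N+:2][CH2-:6].C[C:8]#[C:7]c1cccc(Cl)c1>>CC[C:9]1=[N:2][CH2:6][C:8](C)=[C:7]1c1cccc(Cl)c1`. In `[CH2-:6][N+:2]#[C:9]CC` an ethyl group sits on C9, N2 carries the formal positive charge, and C6 is a methylene end with the formal negative charge. In `C[C:8]#[C:7]c1cccc(Cl)c1` a methyl group sits on C8, and C7 carries a phenyl ring with chlorine in the meta position. Each end of the chain C9, N2, C6 takes one alkyne carbon: the new bond C9-C7 forms, and the new bond C6-C8 forms. C7-C8 and N2-C9 are each drawn triple on the left and double on the right. The product `CCC1=NCC(C)=C1c1cccc(Cl)c1` has a five-membered ring. The step drawn here, read from left to right, is a 1,3-dipolar cycloaddition of a nitrile ylide to an alkyne.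

The saddle point and the minima on both sides were optimised at B3LYP-D3(BJ)/def2-SVP, and each other level is a single point on those geometries. Two questions are open. What does going to each other level do to the barrier, and what number stands at each level? The setting, unless another is named: electronic energy, B3LYP-D3(BJ)/def2-SVP, the gas phase, with a barrier measured from the separated molecules.

Take the shifts to begin with. In the calculation, with B3LYP-D3(BJ)/def2-SVP as the reference, B3LYP/6-31G(d)//B3LYP-D3(BJ)/def2-SVP gives a barrier, counted from the separated molecules, that is 6.8 kcal/mol higher, in electronic energy in the gas phase. Next in line, with B3LYP-D3(BJ)/def2-SVP as the reference, ωB97X-D/6-311+G(d,p)//B3LYP-D3(BJ)/def2-SVP gives a barrier, counted from the separated molecules, that is 2.8 kcal/mol higher, in electronic energy in the gas phase.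

Now the barriers themselves. The geometry's own level gives a barrier that comes to 5.6 kcal/mol in electronic energy above the separated molecules at B3LYP-D3(BJ)/def2-SVP in the gas phase. The first single point yields a barrier that comes to 12.4 kcal/mol in electronic energy above the separated molecules at B3LYP/6-31G(d)//B3LYP-D3(BJ)/def2-SVP in the gas phase. The second single point yields a barrier that comes to 8.4 kcal/mol in electronic energy above the separated molecules at ωB97X-D/6-311+G(d,p)//B3LYP-D3(BJ)/def2-SVP in the gas phase.

How far apart do the two sides of the step lie at these levels? The geometry's own level gives a reaction energy of -90.2 kcal/mol in electronic energy between the separate, relaxed molecules of the two sides at B3LYP-D3(BJ)/def2-SVP in the gas phase. The first single point yields a reaction energy of -84.3 kcal/mol in electronic energy between the separate, relaxed molecules of the two sides at B3LYP/6-31G(d)//B3LYP-D3(BJ)/def2-SVP in the gas phase. The second single point yields a reaction energy of -95.8 kcal/mol in electronic energy between the separate, relaxed molecules of the two sides at ωB97X-D/6-311+G(d,p)//B3LYP-D3(BJ)/def2-SVP in the gas phase.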